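The ring of atoms in which the bonds change at the saddle point of `[H]/N=[N:3]/[C:4](=C)/[C:8](N)=[N:5]/C>>[H]/N=[N:3]/[N:5](C)[C:8](N)=[C:4]=C` has four members: N3, C4, C8 and N5. This step is classed by the bonds that change in it: a nitrogen-nitrogen bond forms, a carbon-nitrogen bond breaks, a carbon-carbon single bond becomes a double bond and a carbon-nitrogen double bond becomes a single bond; the other members are steps that start from one molecule, taken from a public data set and computed anew, that share this pattern. In the steps of one class the same bonds change and the same ones share an atom; the members have at most 9 non-hydrogen atoms. The reactant is a single open-chain molecule that carries a diazene unit and an amidine unit on neighbouring carbons. C4 bears a methylene group through a double bond and is single-bonded to both N3 and C8. N3 is the inner nitrogen of the diazene unit: it is double-bonded to a second nitrogen, which carries the single hydrogen of that unit. C8 is the central carbon of the amidine: it bears an amino group and is double-bonded to N5. N5 carries a methyl group. N3 and N5 are unbonded in the reactant, and the path between them as drawn runs through C4 and C8. Neither structure carries a formal charge. The N3-N5 bond forms and the C4-N3 bond breaks, which places the diazene unit on N5 in place of C4. In the same step, C8-C4 rises to a double bond and C8-N5 drops to a single bond. The product is a triazene and an allene in one molecule: N5 now bears N3, the methyl group and C8, and C4 now bears two double bonds, one to C8 and one to the methylene carbon. Measured from the minimum at the reactant end of the path, the two barriers share one level, B3LYP-D3(BJ)/def2-SVP, which also gave geometries and harmonic frequencies; the gas counts as ideal, 1 atm, 298.15 K; in this class one molecule passes through the saddle point. To reach a free energy of activation the electronic barrier is corrected for zero-point energy, for thermal enthalpy and, through minus the temperature times its change, for entropy. The electronic barrier of this step, 74.3 kcal/mol, becomes 71.0 kcal/mol in free energy: the correction amounts to -3.3 kcal/mol. By itself the entropy term is -0.3 kcal/mol: on one molecule's way to the saddle point, translation and nearly all rotation stay as they were. -1.5 kcal/mol is the median correction over 56 of the class's steps, and -2.5 kcal/mol to -0.6 kcal/mol holds four in five of them; the step told here lies under that range. To estimate a further step of this class, take 1.5 kcal/mol off its electronic barrier and expect to be within 1.0 kcal/mol, as for at least four in five counted steps. The rule's answer for this step is 72.8 kcal/mol, the calculated barrier 71.0 kcal/mol; they part by 1.8 kcal/mol: outside the margin. B3LYP-D3(BJ)/def2-SVP puts this step's electronic barrier too low: on the same geometries ωB97M-V/def2-TZVP gives 84.0 kcal/mol.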